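A: How far apart are the two carbons that bond in this step at the saddle point?

B: Draw the step as a reaction first: `C1(=O)CCCC2=C1[C@H](C(C(N(c1[c:2]c(ccc1Cl)Cl)C[CH:5]=[CH2:4])=O)=C(C)N2)c1ncco1>>Clc1c2[c:2](c(cc1)Cl)[CH2:4][CH:5]CN2C(C1=C(C)NC2=C(C(=O)CCC2)[C@H]1c1ncco1)=O`

A: The step is an attack of an aryl radical on an allyl group that makes a six-membered ring.

B: Which atoms react, and what sits next to them?

A: C2 is the aryl carbon with the unpaired electron. Its neighbours in the ring are the carbon bearing nitrogen and a carbon bearing chlorine. C4 is the terminal methylene of the allyl group. C5 is the inner alkene carbon, joined to the methylene on the amide nitrogen.

B: And which bonds change?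

A: C4-C2 forms, and C4-C5 turns into a single bond. In the product the unpaired electron stands on C5.

B: So two questions are open. How long is the new bond at the saddle point, and how far has the double bond stretched there?

A: The optimised transition state has a C4-C2 separation of 2.35 Å at the transition state, beside C4-C5 at 1.35 Å at the saddle point.

B: What are the values to compare these with?

A: Compare C4-C5 at 1.32 Å at the reactant end. The other side of the step shows C4-C5 measuring 1.49 Å at the product end and C4-C2 at 1.51 Å at the product end.

B: Now the energies. How high is the climb?

A: For all energies here, barriers count from the path's first minimum, in gas-phase electronic energy. The origin of both energies and geometries is OrbMol v2, a neural network potential. The calculation arrives at a barrier that comes to 3.1 kcal/mol. A single starting conformer underlies the barrier.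

B: And where does the product lie?

A: The step comes out with a reaction energy that comes to -42.2 kcal/mol from the first minimum to the last. The potential imitates ωB97M-V/def2-TZVPD.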